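What has to happen to the bonds in `c1ccc([C:6]([CH:4]=[C:10]=[O:5])=[O:7])cc1.C1C[C:8](=[O:2])C1>>c1ccc([C:6]2=[CH:4][C:10](=[O:5])[O:2][C:8]3(CCC3)[O:7]2)cc1`, and how high is the barrier of this step?

Two bonds have to be made, O7-C8 and C10-O2; the remaining changes are changes of bond order. As drawn, from left to right, this step is a [4+2] cycloaddition of an alpha-oxoketene with a carbonyl compound to a 1,3-dioxin-4-one.

Take the two molecules in turn. The oxoketene `[O:5]=[C:10]=[CH:4][C:6](=[O:7])c1ccccc1` carries a phenyl group on C6. C6 is a ketone carbon, doubly bonded to O7, and its third bond goes to C4, which bears one hydrogen. C4 is doubly bonded to C10, and C10 is doubly bonded to O5: this end of the molecule is the ketene unit. The partner `[O:2]=[C:8]1CCC1` is cyclobutanone. Its carbonyl carbon C8 belongs to a four-membered ring, is doubly bonded to O2, and has a methylene group of that ring on either side.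

Now the bonds. O7, the ketone oxygen, is the atom that reaches C8, and O2, the oxygen of cyclobutanone, is the atom that reaches C10. C6-C4 rises to a double bond. O7-C6 drops to a single bond, C4-C10 drops to a single bond, and C8-O2 drops to a single bond.

The product `[O:5]=[C:10]1[CH:4]=[C:6](c2ccccc2)[O:7][C:8]2(CCC2)[O:2]1` holds a new six-membered ring of O7, C8, O2, C10, C4 and C6, with the phenyl group on C6 and the hydrogen on C4. C10 bears O5 as a carbonyl oxygen and O2 as a ring oxygen. C8 bears O7 and O2 and is the spiro atom shared with the four-membered ring.

Barriers from the complex of the two partners, in electronic energy, in the gas phase, on geometries optimised at B3LYP-D3(BJ)/def2-SVP. A complex of the two molecules lies 9.3 kcal/mol below them at B3LYP-D3(BJ)/def2-SVP, and the saddle point 2.8 kcal/mol below them: counted from the separated molecules the barrier would be negative, so the barriers here count from the complex. The depth of the complex is no sharp number here: in a double-zeta basis close partners borrow each other's basis functions, and that lowers both the complex and the transition state by a few kcal/mol against the separated molecules. The barrier of this step: 6.5 kcal/mol at B3LYP-D3(BJ)/def2-SVP; 8.9 kcal/mol at B3LYP-D3(BJ)/def2-TZVP; the move, +2.4 kcal/mol. Over 248 steps of the class, computed alike, that change has a median of +1.7 kcal/mol; its middle eight tenths run from +0.8 kcal/mol to +2.4 kcal/mol: this step lies at the upper edge of that span. For a next step of this class computed alike: add the class's median to the barrier at B3LYP-D3(BJ)/def2-SVP and allow for 0.9 kcal/mol: in eight of ten or more of these steps the sum lay that near the barrier at B3LYP-D3(BJ)/def2-TZVP. For this step too the sum came within the allowance: 8.2 kcal/mol, 0.7 kcal/mol from its barrier at B3LYP-D3(BJ)/def2-TZVP; with nothing added the two barriers lie 2.4 kcal/mol apart; this step is one of the 248 steps counted.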